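The step as drawn is `C[S@:9]([CH2:7][C:4](Cl)=[CH2:1])=[N:5]C(=O)c1ccc(C#N)cc1>>C[S:9][N:5](C(=O)c1ccc(C#N)cc1)[CH2:1][C:4](Cl)=[CH2:7]`. The step drawn here, read from left to right, is a [2,3] rearrangement of an allyl sulfilimine to an N-allyl sulfenamide.

The reacting sulfur, S9, bears a methyl group, the methylene carbon C7 and a double bond to nitrogen N5, and it is drawn as a stereocentre with one defined configuration. C7 is joined to C4, which carries a chlorine atom and a double bond to the terminal methylene C1. N5 carries an acyl group, whose carbonyl carbon is attached to a benzene ring with a cyano group in the para position. In the reactant, C1 and N5 are not bonded to each other.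

Reactant and product are isomers. C7-S9 breaks, which detaches the chlorinated allyl unit from sulfur. C1-N5 forms, which attaches that unit to nitrogen through its other end. C4-C7 rises to a double bond, and C1-C4 drops to a single bond. The sulfur-nitrogen bond is drawn double in the reactant and single in the product.

In the product, N5 bears three groups: the acyl group, the methylthio sulfur S9 and the methylene C1. S9 bears the methyl group and N5, and it is no longer drawn as a stereocentre. C7 is the new terminal methylene on C4.

The geometries come from B3LYP-D3(BJ)/def2-SVP; the barriers, electronic energies in the gas phase, count from the reactant at its lowest located minimum. This step's barrier reads 17.6 kcal/mol at B3LYP/def2-SVP and 15.1 kcal/mol at B3LYP-D3(BJ)/def2-SVP, a move by -2.5 kcal/mol. The median move among 70 steps of its class computed alike is -2.0 kcal/mol; eight of ten are found in the span from -3.3 kcal/mol to -0.8 kcal/mol: this step lies inside that span. The barrier at B3LYP-D3(BJ)/def2-SVP of a next step computed alike is estimated by its barrier at B3LYP/def2-SVP with the class's median added, give or take 1.3 kcal/mol: in eight of ten cases or more a counted step stayed within the allowance. With no median added, this step's two barriers, 17.6 kcal/mol and 15.1 kcal/mol, are 2.5 kcal/mol apart; the sum with the median, 15.6 kcal/mol, is 0.5 kcal/mol off, within the allowance. The 70 steps counted do not include this step. B3LYP-D3(BJ)/def2-SVP puts this step's barrier too low: on the same geometries ωB97M-V/def2-TZVP gives 26.8 kcal/mol.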